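Two reactions stand side by side: the trifluoromethoxy member, `CC[B:5](CC)[CH2:1]/[CH:3]=[CH:7]/OC(F)(F)F>>CC[B:5](CC)[C@@H:7](OC(F)(F)F)[CH:3]=[CH2:1]`, and the cyclopropyl member, `CC[B:5](CC)[CH2:1]/[CH:3]=[CH:7]/C1CC1>>CC[B:5](CC)[C@H:7](C1CC1)[CH:3]=[CH2:1]`.

One class holds both reactions shown: taken from left to right as drawn, either one is a 1,3-borotropic shift of an allylboron compound.

One group separates the two reactions: C7 carries a trifluoromethoxy group, joined through its oxygen, in the trifluoromethoxy member, and a cyclopropyl group, joined through a ring carbon, in the cyclopropyl member. On the left-hand side of each reaction stands an allylboron compound: boron B5 bears two ethyl groups and the methylene carbon C1, C1 is joined to C3, and C3 is doubly bonded to C7. The right-hand side is an isomer with boron on C7: the new bond is B5-C7, and B5-C1 is gone. C1-C3 rises to a double bond and C3-C7 drops to a single bond, so C1 is the terminal methylene end of a vinyl group on C7. These bond changes are the same in both members. The changed group sits on C7, an atom whose bonds change, on each side. On the left-hand side C7 is the alkene carbon at the end of the chain opposite C1; on the right-hand side it is the carbon bearing boron, the vinyl group and one hydrogen, drawn as a stereocentre.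

At neither level is a structure relaxed again: reactants and products stand as optimised at B3LYP-D3(BJ)/def2-SVP; the four reaction energies are electronic energies, computed for the gas phase; a reaction energy is, for both members, the difference between the reactant and the product, each at its lowest located minimum, left-hand side subtracted from right-hand side; which member has the lower, that is the more negative, reaction energy is said only for differences above 1.0 kcal/mol.

At B3LYP/def2-SVP the reaction energy of the trifluoromethoxy member is 1.0 kcal/mol and that of the cyclopropyl member 6.8 kcal/mol: the trifluoromethoxy member is lower in reaction energy by 5.8 kcal/mol.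

Taken at B3LYP-D3(BJ)/def2-SVP, the reaction energy is 0.5 kcal/mol in the trifluoromethoxy member's case and 5.1 kcal/mol in the cyclopropyl member's; the trifluoromethoxy member's reaction energy is the lower of the two, by 4.6 kcal/mol.

Run the cyclopropyl member's reaction forwards and the trifluoromethoxy member's backwards, on paper: the energy of that exchange is the cyclopropyl member's reaction energy less the trifluoromethoxy member's.

On going from B3LYP/def2-SVP to B3LYP-D3(BJ)/def2-SVP the reaction energy of the trifluoromethoxy member shifts by -0.5 kcal/mol, the one of the cyclopropyl member by -1.7 kcal/mol; that takes the difference from +5.8 kcal/mol to +4.6 kcal/mol: a change of 1.2 kcal/mol.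

For 89 pairs from 90 reactions of the class, a pair's difference changes by a median of 1.5 kcal/mol, against 2.2 kcal/mol for a reaction energy alone, both as sizes; in eight pairs out of ten the change is 2.3 kcal/mol or less; for the 69 pairs that can be ranked at B3LYP/def2-SVP, the ranking at B3LYP-D3(BJ)/def2-SVP is the same in 67, reversed in none and too close to call in 2; this pair is part of that count.

On a further pair from this class, the difference at B3LYP/def2-SVP is kept as the estimate at B3LYP-D3(BJ)/def2-SVP, with 2.3 kcal/mol either way covering eight cases out of ten; the lower member stays the lower in 67 of 69 pairs that can be ranked; single reaction energies are shifted more, but less than twice as much: 2.2 kcal/mol against 1.5 kcal/mol in the median; the counts compare one setting with the other and give no verdict on either level.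

For this pair the rule is off by 1.2 kcal/mol, a miss within the 2.3 kcal/mol that covers eight pairs in ten; at B3LYP/def2-SVP as at B3LYP-D3(BJ)/def2-SVP, the lower reaction energy belongs to the trifluoromethoxy member.

How often such an estimate holds was counted on some computed cases of the class; for further cases it may hold less often.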